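A: In `N(C(/[CH:8]=[CH:9]/c1c(cccc1)C)=O)[C@H]1[C@H](CCCC1)O.[CH:7]1=[CH:2]C[CH:4]=[CH:3]1.c1c(Nc2c(Nc3ccccc3)c(=O)c2=O)cccc1>>C1[C@@H](NC([C@H:8]2[C@@H:9]([C@@H:4]3C[C@H:2]2[CH:7]=[CH:3]3)c2c(cccc2)C)=O)[C@@H](O)CCC1.c1(=O)c(c(c1Nc1ccccc1)Nc1ccccc1)=O`, C9 carries a benzene ring with a methyl group beside the point of attachment, and C8 carries the amide carbonyl.

B: And the amide nitrogen?

A: It sits on a cyclohexane ring with a hydroxyl group on the neighbouring ring carbon. In the diene ring, a methylene group joins C4 and C2. The diphenylsquaramide is drawn unchanged on both sides. The drawing shows a Diels-Alder reaction of an unsaturated carbonyl compound with a squaramide beside it.

B: Which bonds change?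

A: C9-C4 forms, and C8-C2 forms. C9-C8, C4-C3 and C7-C2 each drop to a single bond. C3-C7 becomes double.

B: What would one expect from the structures?

A: The forecaster was shown the drawings, the changing bonds, the method and what was asked, but no number. It reasoned that the amide would be a weak acceptor because nitrogen would donate into the carbonyl. It assumed that the conjugation between the alkene and the aryl ring would be partly lost. The forecaster thought that the diphenylsquaramide would offset part of this through its contact with the amide carbonyl. It concluded that the barrier would lie between that of a simple activated acrylate and that of an unactivated alkene.

B: And the two new bonds?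

A: The forecaster reasoned that the carbonyl would polarise the alkene and make C9 the electrophilic end. It argued that the aryl group and its methyl group would hinder C9. It also thought that benzylic stabilisation would favour advancing the bond at C8. The forecaster expected the polarisation to win slightly, with C9-C4 shorter than C8-C2.

B: How long are they in the optimised structure?

A: The calculation finds lengths of 2.11 Å for C9-C4 and 2.25 Å for C8-C2 in the transition structure. The forecast of 2.14 Å for C9-C4 came out 0.03 Å too long. The forecast of 2.32 Å for C8-C2 lay 0.07 Å too long.

B: And for comparison, on the other side of the saddle point?

A: There the structure has C9-C4 measuring 1.57 Å in the path's last minimum and C8-C2 at 1.57 Å at the product end of the path.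

B: What do the bond orders add?

A: Here, bond orders are Wiberg's, taken from GFN2-xTB. The new bonds show a C9-C4 bond order of 0.38 in the transition state and a C8-C2 bond order of 0.30. The alkene bond has a C9-C8 bond order of 1.41. Within the diene ring, the computed structure shows a C4-C3 bond order of 1.43, a C3-C7 bond order of 1.42 and a C7-C2 bond order of 1.46.

B: What is the barrier?

A: First the terms: barriers count from the reactant-side minimum, in gas-phase electronic energy; at the start of the path the molecules lie together as one complex. The energies and structures stem from a neural network potential, OrbMol v2. The potential approximates ωB97M-V/def2-TZVPD. A small network taught on similar steps at the potential's target DFT level corrected both geometries and energies. This step has an activation barrier of 23.0 kcal/mol. The blind guess of 20.0 kcal/mol for the barrier turned out 3.0 kcal/mol too low. Only one starting conformer and arrangement of the partners was followed.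

B: Where does the step end?

A: The calculation puts it at a reaction energy of -15.5 kcal/mol from the first minimum to the last, where the products lie together as one complex. The drawing leaves out a hydrogen bond from a hydrogen on nitrogen of the diphenylsquaramide to a carbonyl oxygen (two bonds from C8), present at all three points. Not drawn is a hydrogen bond at all three points, from another hydrogen on nitrogen of the diphenylsquaramide to a carbonyl oxygen (two bonds from C8). The carbonyl group on the alkene lies under the diene (endo), and the other approach is not told here.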